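Bonds to make, bonds to break: the labels in `C[c:4]1o[c:9](O)[c:3](O)[cH:6]1>>C[C@@:4]12O[C@:9]1(O)[C:3](O)=[CH:6]2` name C9-C4 as the one new bond, and the remaining changes are changes of bond order. The class of this step gathers steps that start from one molecule, drawn from a public data set and recomputed alike, in each of which, as here, a carbon-carbon bond forms, an aromatic carbon-carbon bond becomes a double bond, two aromatic carbon-carbon bonds become single bonds and two aromatic carbon-oxygen bonds become single bonds. In the steps of one class the same bonds change and the same ones share an atom; the members have at most 10 non-hydrogen atoms. The starting molecule, `C[c:4]1[cH:6][c:3](O)[c:9](O)o1`, is a furan: a five-membered aromatic ring of C4, C9, C3, C6 and one oxygen. C4 carries the methyl group and C6 carries a hydrogen, while C9 and C3 each carry a hydroxyl group. The ring oxygen is bonded to C4 and C9. C9-C4 forms across the ring, joining the two carbons on either side of that oxygen. C9-C3 drops to a single bond, C4-C6 drops to a single bond, and C3-C6 rises to a double bond. The product, `C[C@:4]12[CH:6]=[C:3](O)[C@@:9]1(O)O2`, is a fused bicycle. The new bond is shared by a three-membered ring of C4, C9 and the oxygen and a four-membered carbon ring of C4, C9, C3 and C6. C4 now bears the methyl group, the oxygen, C9 and C6, and C9 bears its hydroxyl group, the oxygen, C4 and C3. C3 bears its hydroxyl group on the new double bond to C6, and C6 bears its hydrogen there. Counted from the minimum at the reactant end of the path: electronic energies, gas phase, geometries from B3LYP-D3(BJ)/def2-SVP throughout. Between B3LYP-D3(BJ)/def2-SVP and ωB97M-V/def2-TZVP this step's barrier moves by -1.1 kcal/mol: from 94.1 kcal/mol to 93.0 kcal/mol. The class's own record, 61 steps computed alike: a median move of -2.3 kcal/mol, eight of ten from -3.2 kcal/mol to -1.2 kcal/mol: this step lies over the upper end of that span. Take the barrier at B3LYP-D3(BJ)/def2-SVP of a next step computed alike and add the median of its class; the barrier at ωB97M-V/def2-TZVP should lie within 1.1 kcal/mol of that: it held in eight of ten or more of these steps. Taken as it is, this step's barrier at B3LYP-D3(BJ)/def2-SVP misses the one at ωB97M-V/def2-TZVP by 1.1 kcal/mol; with the median added it reads 91.8 kcal/mol and misses by 1.2 kcal/mol: outside the allowance; here the barrier at B3LYP-D3(BJ)/def2-SVP taken as it is lies nearer than the sum. This step belongs to the 61 steps counted.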